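`Cl[C:1]([CH:2]=[C:9]=[O:3])=[O:7].C[C:10](c1c(F)c(F)c(F)c(F)c1F)=[O:5]>>C[C@:10]1(c2c(F)c(F)c(F)c(F)c2F)[O:7][C:1](Cl)=[CH:2][C:9](=[O:3])[O:5]1`

`Cl[C:1]([CH:2]=[C:9]=[O:3])=[O:7].C[C:10](c1cccc(C(F)(F)F)c1)=[O:5]>>C[C@@:10]1(c2cccc(C(F)(F)F)c2)[O:7][C:1](Cl)=[CH:2][C:9](=[O:3])[O:5]1`

Taken from left to right as drawn, the one reaction is a [4+2] cycloaddition of an alpha-oxoketene with a carbonyl compound to a 1,3-dioxin-4-one and so is the other.

The two drawings differ at one place, the group on C10: the pentafluorophenyl member has a benzene ring there with fluorine on all five free ring carbons, and the 3-(trifluoromethyl)phenyl member has a benzene ring with one trifluoromethyl group, meta to the ring carbon bound to C10. On the left-hand side of each reaction stand two molecules. One is common to both members: a ketene with O3 on C9 and C9 on C2, where C2 carries the acid chloride carbon C1, which holds the chlorine and O7. The other is a methyl aryl ketone, its carbonyl made up of C10 and O5. On the right-hand side stands one molecule, built on a six-membered ring of C10, O7, C1, C2, C9 and O5. Two new bonds close that ring: O7-C10 forms and C9-O5 forms. C10-O5 drops to a single bond, O7-C1 drops to a single bond and C2-C9 drops to a single bond, while C1-C2 rises to a double bond. The changed group stands directly on C10 on both sides: on a carbonyl carbon on the left, on the ring carbon between O5 and O7 on the right. That puts it on an atom whose bonds change. The fluorine atoms and the trifluoromethyl group themselves stand on the aryl ring, which has no bond that changes.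

The same structures, those optimised in the gas phase, are used in both media; only the medium changes; the reaction energies stay electronic and at B3LYP-D3(BJ)/def2-SVP; a reaction energy is, for both members, the difference between the separate, relaxed molecules of the two sides, left-hand side subtracted from right-hand side; lower means further towards the negative; at 1.0 kcal/mol or less apart, two reaction energies are too close to call.

In the gas phase the reaction energy of the pentafluorophenyl member is -16.1 kcal/mol and that of the 3-(trifluoromethyl)phenyl member -17.4 kcal/mol: a difference of 1.3 kcal/mol, and the 3-(trifluoromethyl)phenyl member lies lower.

In a conductor-like polarizable continuum model of acetonitrile the pentafluorophenyl member shows a reaction energy of -14.1 kcal/mol, the 3-(trifluoromethyl)phenyl member one of -14.7 kcal/mol: too close to call, the difference being 0.6 kcal/mol.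

The 3-(trifluoromethyl)phenyl member's reaction energy less the pentafluorophenyl member's equals the energy of an exchange on paper, in which the 3-(trifluoromethyl)phenyl member's reaction runs forwards and the pentafluorophenyl member's backwards.

Putting the conductor-like model of acetonitrile in place of the gas phase shifts the pentafluorophenyl member's reaction energy by +2.0 kcal/mol and the 3-(trifluoromethyl)phenyl member's by +2.7 kcal/mol; the difference between the two changes by 0.7 kcal/mol, from -1.3 kcal/mol to -0.6 kcal/mol.

For this class the count runs over 824 pairs, which draw on 468 reactions: one reaction energy shifts by 1.7 kcal/mol and a pair's difference by 0.5 kcal/mol (median sizes); in eight pairs out of ten the difference changes by 1.1 kcal/mol at most; ranking is possible in the gas phase for 551 pairs: in the conductor-like model of acetonitrile the ranking comes out the same in 502, opposite in 1, too close to call in 48; this pair is part of that count.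

On a further pair from this class, the difference in the gas phase serves as the estimate in the conductor-like model of acetonitrile, to within 1.1 kcal/mol eight times out of ten; in 502 of the 551 ranked pairs the lower member stays the same; one reaction energy alone shifts by 1.7 kcal/mol in the median, at least double the 0.5 kcal/mol of a difference; agreement between the two settings is counted; the accuracy of the continuum model is a separate matter.

The rule, applied to this pair, misses by 0.7 kcal/mol, within the 1.1 kcal/mol allowed; in the gas phase the lower reaction energy belongs to the 3-(trifluoromethyl)phenyl member; in the conductor-like model of acetonitrile the call is too close.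

How often such an estimate holds was counted on some computed cases of the class; for further cases it may hold less often.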